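The substituents in this case can be read straight from the drawing. The reactant `COc1ccc([C:8]2=[CH:1][C@H:4](C)[N:3]=[N:5][CH2:2]2)cc1` is built on a six-membered ring. Two of its ring atoms are the nitrogens N3 and N5, joined to each other by a double bond. N3 is bonded to C4, a saturated ring carbon that carries a methyl group and a hydrogen. N5 is bonded to C2, a methylene. C4 is joined onward to C1 and C2 to C8, and C1 and C8 share the ring's carbon-carbon double bond. C1 carries a hydrogen, while C8 bears the methoxyphenyl ring. The methyl group thus stands directly on a carbon bonded to nitrogen, whereas the aryl group stands one atom away from the methylene.

The step as drawn is `COc1ccc([C:8]2=[CH:1][C@H:4](C)[N:3]=[N:5][CH2:2]2)cc1>>COc1ccc([C:8](/[CH:1]=[CH:4]/C)=[CH2:2])cc1.[N:3]#[N:5]`. The step drawn here, read from left to right, is a retro-Diels-Alder loss of dinitrogen from a 3,6-dihydropyridazine to a diene. The products are the diene `[CH2:2]=[C:8](/[CH:1]=[CH:4]/C)c1ccc(OC)cc1` and dinitrogen, `[N:3]#[N:5]`. Two bonds break, C4-N3 and C2-N5. C4-C1 and C8-C2 each rise to a double bond, C1-C8 drops to a single bond and N5-N3 rises to a triple bond.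

What can be expected from this alone about the shape of the path, the place of the transition state, the height of the barrier and the sequence of the two breaks? From these structures one would expect six electrons to move in a cycle. The forecaster reasoned that this should give a single pericyclic transition state and no intermediate. It argued that the formation of dinitrogen should make the step strongly downhill, and it concluded that the transition state should therefore come early. The forecaster judged that a ring of this kind should give up dinitrogen on mild heating. It expected a barrier below that of a corresponding cleavage of carbon-carbon bonds. The two breaking bonds should be unequal in the forecaster's view. The forecaster reasoned that the methyl group on C4 should weaken C4-N3 and should favour the allylic character developing there. It thought that the methoxyphenyl ring on C8 should help the growing diene without changing the ordering. The forecaster concluded that the methyl effect should dominate and that C4-N3 should lengthen ahead of C2-N5.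

The path itself can now be followed from the reactant end. Energies are given in electronic energy at B3LYP-D3(BJ)/def2-SVP in the gas phase, unless something else is named, and a barrier is counted from the minimum at the reactant end of the path. By bond order is meant the Wiberg bond order in the IAO basis, by charge the IAO charge.

The natural place to begin is the pair of carbon-nitrogen bonds that the ring must give up. 4% into the stretch of the path in which the bonds change, the electronic energy at B3LYP-D3(BJ)/def2-SVP in the gas phase stands at 3.4 kcal/mol above the minimum at the reactant end of the path; C4-N3 is 1.63 Å long (bond order 0.84), C2-N5 is 1.56 Å long (0.90).

How high does the path climb between its two ends? The climb to the saddle point comes out as a barrier in electronic energy above the minimum at the reactant end of the path at B3LYP-D3(BJ)/def2-SVP in the gas phase that comes to 9.5 kcal/mol. Beside it stands a barrier in electronic energy above the minimum at the reactant end of the path at ωB97M-V/def2-TZVP//B3LYP-D3(BJ)/def2-SVP in the gas phase that comes to 12.9 kcal/mol. The blind forecast of 28.0 kcal/mol for the barrier in electronic energy above the minimum at the reactant end of the path at B3LYP-D3(BJ)/def2-SVP in the gas phase came out 18.5 kcal/mol too high.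

Where in the stretch does the saddle point lie? The transition state comes at 28% of the stretch of the path in which the bonds change. As for its position, the blind forecast that the transition state would be early holds: judged by how far the bond changes have come, the transition state is early.

Does the profile break into separate parts on the way? The forecast that the path would run in one stage holds: the path has a single stage.

Do C4-N3 and C2-N5 change together or one after the other? C4-N3 reaches half of its change at 33% of the stretch of the path in which the bonds change, and C2-N5 reaches half of its change at 38% of that stretch. On the sequence of the two bonds, the blind forecast that C4-N3 would change before C2-N5 along the path stays open: the calculation does not settle it.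

What remains is to look at the same two bonds on the far side of the saddle point, close to where the stretch closes. 99% into the stretch of the path in which the bonds change, the electronic energy at B3LYP-D3(BJ)/def2-SVP in the gas phase stands at 21.4 kcal/mol below the minimum at the reactant end of the path; C4-N3 is 2.51 Å long (bond order 0.05), C2-N5 is 2.54 Å long (0.05). At 99% of that stretch the path is not yet at its end: the energy there lies 9.5 kcal/mol above the minimum at the product end of the path. The step as a whole carries a -30.9 kcal/mol reaction energy in electronic energy between the minima at the two ends of the path at B3LYP-D3(BJ)/def2-SVP in the gas phase.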